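Draw the two cations side by side: `C=C[C+](C=C)c1ccoc1` and `C=C[C+](C=C)C(C)(C)C`. Each is a chain of five carbons, with a vinyl arm on either side of a central carbon that carries the plus charge as drawn. The varied group hangs on that central carbon. In one member it is a 3-furyl ring, joined through a ring carbon and holding an oxygen in the ring. In the other it is a tert-butyl group, joined through a carbon that bears three methyl groups.

The arms are the same in both members, and the action is at their ends: `c1cc([C+]([CH:9]=[CH2:6])[CH:1]=[CH2:3])co1>>c1cc(C2=[CH:1][CH2:3][CH2:6][CH+:9]2)co1`. The methylene ends C3 and C6 join. C6-C3 forms. C6-C9 drops to a single bond, C1-C3 drops to a single bond, and the bond between the central carbon and C1 rises to a double bond. Both products, `C1=C(c2ccoc2)[CH+]CC1` and `CC(C)(C)C1=CCC[CH+]1`, hold a five-membered ring.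

The varied group stands on neither end of the new bond. No bond forms or breaks at the central carbon, which sits next to C1 and C9. What does a change at that position do to the barrier, from where it sits? How far has the new bond come at each transition state, and how long is it? Where does each step end?

For the energies, the level is ωB97M-V/def2-TZVP//B3LYP-D3(BJ)/def2-SVP in the gas phase and the energies are given in electronic energy, unless something else is named; a barrier is counted from the reactant at its lowest located minimum. In the calculation, going from the 3-furyl member to the tert-butyl member lowers the barrier in electronic energy above the reactant at its lowest located minimum at ωB97M-V/def2-TZVP//B3LYP-D3(BJ)/def2-SVP in the gas phase by 7.6 kcal/mol, from 14.3 kcal/mol to 6.7 kcal/mol.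

Now for the transition states, one member beside the other. The bond to look at is the one that has to be made, C6-C3. For this bond, the bond orders are of Wiberg's kind, in the IAO basis, at B3LYP-D3(BJ)/def2-SVP. Set side by side, the share of its change in bond order that C6-C3 has made at the transition state of the 3-furyl member, 41%, is larger than that at the transition state of the tert-butyl member, 32%. Lay a ruler across the same gap and C6-C3 at the transition state of the 3-furyl member, 2.11 Å, is shorter than that bond at the transition state of the tert-butyl member, 2.22 Å.

Where does each saddle point sit along the path? The transition state of the 3-furyl member is central, and the transition state of the tert-butyl member is early.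

Both steps end at the ring cation. Comparing those two ends with their starting cations, the reaction energy in electronic energy between the separate, relaxed molecules of the two sides at ωB97M-V/def2-TZVP//B3LYP-D3(BJ)/def2-SVP in the gas phase for the 3-furyl member, -10.6 kcal/mol, is higher than that for the tert-butyl member, -22.2 kcal/mol.

Does the C6-C3 distance at the transition state go along with the barrier here?

In this pair the lower barrier in electronic energy above the reactant at its lowest located minimum at ωB97M-V/def2-TZVP//B3LYP-D3(BJ)/def2-SVP in the gas phase goes with the longer C6-C3 distance at the transition state.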